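Start with what sits on the reacting atoms, and take the reaction as drawn: `C1C[N+:8]([O-:9])=[CH:5]C1.COC(=O)C[C:4]#[CH:2]>>COC(=O)C[C:4]1=[CH:2][C@@H:5]2CCC[N:8]2[O:9]1`. In the left-hand partner, C5 carries one hydrogen and is double-bonded to N8, and N8 carries O9. C5 and N8 both belong to a five-membered ring. In the right-hand partner, C2 is the terminal alkyne carbon with its hydrogen. C4 carries a methylene group, and that methylene group leads on to the ester group.

Which bonds must change? C5-C2 forms and O9-C4 forms, so a second ring closes on the first. C5-N8 drops to a single bond, and C2-C4 is drawn triple on the left and double on the right.

The step drawn here, read from left to right, is a 1,3-dipolar cycloaddition of a nitrone to an alkyne.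

How hard should this be? The forecaster reasoned that the ester group was out of conjugation with the triple bond and would do little electronically. It reasoned that the cyclic partner was locked in a reactive geometry. The forecaster judged this alkyne a poorer partner than a matching alkene, and it expected a barrier above that of a strained or electron-poor partner. What about the energy of the whole step? The forecaster reasoned that the two new sigma bonds and the ring double bond would release a great deal of energy. It expected alkyne additions of this type to release much more than the corresponding alkene additions.

Now to the climb itself. Energies are given in electronic energy at ωB97M-V/def2-TZVP//B3LYP-D3(BJ)/def2-SVP in the gas phase and a barrier is counted from the separated molecules, unless something else is named. The calculation gives a barrier of 9.4 kcal/mol in electronic energy above the separated molecules at ωB97M-V/def2-TZVP//B3LYP-D3(BJ)/def2-SVP in the gas phase. The blind forecast of 16.0 kcal/mol for the barrier in electronic energy above the separated molecules at ωB97M-V/def2-TZVP//B3LYP-D3(BJ)/def2-SVP in the gas phase turned out 6.6 kcal/mol too high.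

From where else can you count? The two partners also form a complex, and that zero brings a barrier of 20.7 kcal/mol in electronic energy above the complex of the two partners at ωB97M-V/def2-TZVP//B3LYP-D3(BJ)/def2-SVP in the gas phase. Now look at the gap between the two zeros. Counted from the complex of the two partners the barrier in electronic energy at B3LYP-D3(BJ)/def2-SVP in the gas phase is 14.2 kcal/mol higher than counted from the separated molecules. One caution: in a basis of this size each partner borrows the other's basis functions once the two are close, which lowers the complex and the transition state by a few kcal/mol against the separated molecules (basis-set superposition).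

What happens if you keep the structures and change the method? Keeping the structures of the saddle point and of the minima on both sides as B3LYP-D3(BJ)/def2-SVP gave them, the barrier in electronic energy above the separated molecules in the gas phase is 4.1 kcal/mol at B3LYP-D3(BJ)/def2-SVP, 11.5 kcal/mol at B3LYP/6-31G(d), 9.2 kcal/mol at M06-2X/6-311+G(d,p), 6.2 kcal/mol at M06-2X/6-31G(d) and 9.4 kcal/mol at ωB97M-V/def2-TZVP. Take the shifts one at a time. In electronic energy in the gas phase, the change from B3LYP-D3(BJ)/def2-SVP to B3LYP/6-31G(d)//B3LYP-D3(BJ)/def2-SVP raises the barrier, counted from the separated molecules, by 7.4 kcal/mol. Next, in electronic energy in the gas phase, the change from B3LYP-D3(BJ)/def2-SVP to M06-2X/6-31G(d)//B3LYP-D3(BJ)/def2-SVP raises the barrier, counted from the separated molecules, by 2.1 kcal/mol. And with the triple-zeta basis, in electronic energy in the gas phase, the change from B3LYP-D3(BJ)/def2-SVP to M06-2X/6-311+G(d,p)//B3LYP-D3(BJ)/def2-SVP raises the barrier, counted from the separated molecules, by 5.1 kcal/mol.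

Add a medium, and what do you see? Begin with toluene: the barrier, counted from the separated molecules, rises by 3.1 kcal/mol on the way from the gas phase into a conductor-like polarizable continuum model of toluene, at B3LYP-D3(BJ)/def2-SVP, in electronic energy. Switch the model, and the barrier, counted from the separated molecules, rises by 3.2 kcal/mol on the way from the gas phase into the SMD (solvation model based on density) continuum model of toluene, at B3LYP-D3(BJ)/def2-SVP, in electronic energy. Then comes acetonitrile: the barrier, counted from the separated molecules, rises by 5.7 kcal/mol on the way from the gas phase into a conductor-like polarizable continuum model of acetonitrile, at B3LYP-D3(BJ)/def2-SVP, in electronic energy. With the other model, the barrier, counted from the separated molecules, rises by 5.2 kcal/mol on the way from the gas phase into the SMD (solvation model based on density) continuum model of acetonitrile, at B3LYP-D3(BJ)/def2-SVP, in electronic energy.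

Where does the step lead? The calculation arrives at a reaction energy that comes to -53.6 kcal/mol in electronic energy between the separate, relaxed molecules of the two sides at ωB97M-V/def2-TZVP//B3LYP-D3(BJ)/def2-SVP in the gas phase. The blind forecast of -38.0 kcal/mol for the reaction energy in electronic energy between the separate, relaxed molecules of the two sides at ωB97M-V/def2-TZVP//B3LYP-D3(BJ)/def2-SVP in the gas phase turned out 15.6 kcal/mol too high. The path itself ends with a reaction energy that comes to -42.4 kcal/mol in electronic energy between the minima at the two ends of the path at ωB97M-V/def2-TZVP//B3LYP-D3(BJ)/def2-SVP in the gas phase. Beside it stands a reaction energy that comes to -38.9 kcal/mol in electronic energy between the minima at the two ends of the path at B3LYP-D3(BJ)/def2-SVP in the gas phase.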